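`F/[CH:1]=[CH:4]/[CH:8]=[CH2:3].CO/[CH:7]=[CH:6]/C=O`

What sits on the reacting atoms? Fluorine stands on C1, one end of the chain in `[CH2:3]=[CH:8]/[CH:4]=[CH:1]/F`, and C3 at the other end is a bare methylene end. In `CO/[CH:7]=[CH:6]/C=O`, a methoxy group stands on C7 and a formyl group on C6.

What is drawn to happen? The step as drawn is `F/[CH:1]=[CH:4]/[CH:8]=[CH2:3].CO/[CH:7]=[CH:6]/C=O>>CO[C@H:7]1[C@@H:1](F)[CH:4]=[CH:8][CH2:3][C@@H:6]1C=O`.

The step drawn here, read from left to right, is a Diels-Alder reaction.

Which bonds change? Two bonds form: C1-C7 and C3-C6, so a ring of six carbons closes. C3-C8, C4-C1 and C6-C7 each drop to a single bond, and C8-C4 rises to a double bond. The transition state taken here is exo, with six reacting atoms in its ring and the formyl group s-cis to the C6-C7 double bond.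

What could be foreseen from the structures alone? The forecaster reasoned that the aldehyde would leave C7 the electron-poor end of its double bond. It reasoned that fluorine would leave C3 the more nucleophilic end of the diene. The forecaster judged the pairing of C1 with C7 to be the less favourable electronic match. The barrier should then sit above that of a typical activated case. The forecaster expected the methoxy group to blunt the activation and to push the barrier further up. It expected the exchange of two pi bonds for two sigma bonds to run downhill. It expected the lost conjugation of the aldehyde to temper that slightly.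

How high is the climb? Here the level is ωB97M-V/def2-TZVP//B3LYP-D3(BJ)/def2-SVP in the gas phase, energies are told in electronic energy and a barrier is measured from the separated molecules, save where something else is named. The calculation finds a 22.4 kcal/mol barrier at ωB97M-V/def2-TZVP//B3LYP-D3(BJ)/def2-SVP in the gas phase, in electronic energy, above the separated molecules. The blind forecast of 24.0 kcal/mol for the barrier in electronic energy above the separated molecules at ωB97M-V/def2-TZVP//B3LYP-D3(BJ)/def2-SVP in the gas phase lies 1.6 kcal/mol over the calculated value and counts as a hit.

What does the kind of energy do to that figure? With zero-point energy the saddle point stands at a 23.7 kcal/mol barrier at ωB97M-V/def2-TZVP//B3LYP-D3(BJ)/def2-SVP in the gas phase, in electronic energy with zero-point energy, above the separated molecules. Enthalpy comes next, with a 22.8 kcal/mol barrier at ωB97M-V/def2-TZVP//B3LYP-D3(BJ)/def2-SVP in the gas phase, in enthalpy, above the separated molecules. Free energy brings a 37.1 kcal/mol barrier at ωB97M-V/def2-TZVP//B3LYP-D3(BJ)/def2-SVP in the gas phase, in free energy (harmonic, 1 atm), above the separated molecules.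

The treatment of low modes after Grimme gives each vibration an entropy between that of a harmonic oscillator and that of a free rotor, the softer the vibration the closer to the rotor, while zero-point energy and enthalpy stay harmonic. That treatment yields a 37.4 kcal/mol barrier at ωB97M-V/def2-TZVP//B3LYP-D3(BJ)/def2-SVP in the gas phase, in free energy (low modes after Grimme, 1 atm), above the separated molecules. A change of standard state yields a 35.2 kcal/mol barrier at ωB97M-V/def2-TZVP//B3LYP-D3(BJ)/def2-SVP in the gas phase, in free energy (harmonic, 1 M), above the separated molecules. Both changes at once yield a 35.5 kcal/mol barrier at ωB97M-V/def2-TZVP//B3LYP-D3(BJ)/def2-SVP in the gas phase, in free energy (low modes after Grimme, 1 M), above the separated molecules.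

What does the level of theory do? On the geometries optimised at B3LYP-D3(BJ)/def2-SVP, the saddle point's and those of the minima on both sides, the barrier in electronic energy above the separated molecules in the gas phase comes to 15.7 kcal/mol at B3LYP-D3(BJ)/def2-SVP, 17.0 kcal/mol at M06-2X/6-31G(d), 13.9 kcal/mol at PBE0-D3(BJ)/def2-SVP, 22.7 kcal/mol at ωB97X-D/6-311+G(d,p) and 22.4 kcal/mol at ωB97M-V/def2-TZVP. Set against the geometry's own level, going from B3LYP-D3(BJ)/def2-SVP to M06-2X/6-31G(d)//B3LYP-D3(BJ)/def2-SVP, in electronic energy in the gas phase, raises the barrier, counted from the separated molecules, by 1.3 kcal/mol. In the same comparison, going from B3LYP-D3(BJ)/def2-SVP to PBE0-D3(BJ)/def2-SVP//B3LYP-D3(BJ)/def2-SVP, in electronic energy in the gas phase, lowers the barrier, counted from the separated molecules, by 1.8 kcal/mol. Finally, going from B3LYP-D3(BJ)/def2-SVP to ωB97X-D/6-311+G(d,p)//B3LYP-D3(BJ)/def2-SVP, in electronic energy in the gas phase, raises the barrier, counted from the separated molecules, by 7.0 kcal/mol.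

Where does the step lead? The step comes with a -37.5 kcal/mol reaction energy at ωB97M-V/def2-TZVP//B3LYP-D3(BJ)/def2-SVP in the gas phase, in electronic energy, between the minima at the two ends of the path. It also carries a -31.2 kcal/mol reaction energy at B3LYP-D3(BJ)/def2-SVP in the gas phase, in electronic energy, between the minima at the two ends of the path. Its balance shows a -37.1 kcal/mol reaction energy at ωB97M-V/def2-TZVP//B3LYP-D3(BJ)/def2-SVP in the gas phase, in electronic energy, between the separate, relaxed molecules of the two sides. The blind forecast of -36.0 kcal/mol for the reaction energy in electronic energy between the separate, relaxed molecules of the two sides at ωB97M-V/def2-TZVP//B3LYP-D3(BJ)/def2-SVP in the gas phase lies 1.1 kcal/mol over the calculated value and counts as a hit.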